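`C/[N+:2]([CH2-:7])=[CH:4]\C.C/[CH:9]=[CH:5]\OC(F)(F)F`

One group differs between the two reactions, and I start there. The methyl member carries a methyl group on C4 of `C/[N+:2]([CH2-:7])=[CH:4]\C`. The acetyl member carries an acetyl group on that same atom of `CC(=O)/[CH:4]=[N+:2](\C)[CH2-:7]`. Both meet the partner `C/[CH:9]=[CH:5]\OC(F)(F)F`. I write out the methyl member as drawn: `C/[N+:2]([CH2-:7])=[CH:4]\C.C/[CH:9]=[CH:5]\OC(F)(F)F>>C[N:2]1[CH2:7][C@@H:9](C)[C@@H:5](OC(F)(F)F)[C@@H:4]1C`. Two bonds form, C4-C5 and C7-C9, and a five-membered ring closes. The changed group therefore stands on an atom that gains a bond. That settles the place of the change, and the questions are now clear to me. What does the swap do to the barrier? How long is each new bond at the transition state? What charge sits on C4 and on C7? Where does the step end?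

I take the barrier now. Unless the sentence names something else, read every energy as electronic energy at ωB97M-V/def2-TZVP on geometries from B3LYP-D3(BJ)/def2-SVP in the gas phase and every barrier as measured from the separated molecules. In the calculation, going from the acetyl member to the methyl member lowers the barrier in electronic energy above the separated molecules at ωB97M-V/def2-TZVP//B3LYP-D3(BJ)/def2-SVP in the gas phase by 7.8 kcal/mol, from 5.0 kcal/mol to -2.8 kcal/mol.

Next I go to the two transition states, and I need one more convention for them: charges are IAO charges and bond orders are Wiberg bond orders in the IAO basis, at B3LYP-D3(BJ)/def2-SVP. How far along is each? The transition state is early in both members.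

I go bond by bond. The changed group stands on C4. The bond to ask about next is C4-C5. In the optimised structures, C4-C5 at the transition state of the methyl member, 2.53 Å, is longer than that bond at the transition state of the acetyl member, 2.45 Å. The other new bond is C7-C9. I ask the same thing of it. Here, C7-C9 at the transition state of the acetyl member, 2.26 Å, is shorter than that bond at the transition state of the methyl member, 2.60 Å.

Now I look inside each member. For the acetyl member, C7-C9 at the transition state of the acetyl member, 2.26 Å, is shorter than C4-C5, 2.45 Å. For the methyl member, C7-C9 at the transition state of the methyl member, 2.60 Å, is longer than C4-C5, 2.53 Å. On the evenness of that member, C7-C9 and C4-C5 are about equally far along at the transition state of the methyl member.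

Charges come next, and I begin at the atom holding the group. At C4, the charge on C4 at the transition state of the methyl member, -0.13 e, is more positive than that at the transition state of the acetyl member, -0.17 e. At C7, the other end of the dipole, the charge on C7 at the transition state of the methyl member, -0.34 e, is more negative than that at the transition state of the acetyl member, -0.22 e. On the alkene carbons, the two members are about the same in the charge on C5 and the charge on C9, all at the transition state.

I return to the barriers once more. Computed on the same structures, the barrier in electronic energy above the separated molecules at B3LYP-D3(BJ)/def2-SVP in the gas phase for the methyl member, -5.3 kcal/mol, is lower than that for the acetyl member, 0.6 kcal/mol.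

Where does the step end? For the closed ring, the calculation finds that the reaction energy in electronic energy between the separate, relaxed molecules of the two sides at ωB97M-V/def2-TZVP//B3LYP-D3(BJ)/def2-SVP in the gas phase for the acetyl member, -61.5 kcal/mol, is higher than that for the methyl member, -79.3 kcal/mol.

And the C7-C9 distance at the transition state, does it go along with the barrier?

In this pair the lower barrier in electronic energy above the separated molecules at ωB97M-V/def2-TZVP//B3LYP-D3(BJ)/def2-SVP in the gas phase goes with the longer C7-C9 distance at the transition state.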